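`C/[N:6]=[CH:1]/[CH:4]=[C:9](/c1ccoc1)[O:8][SiH:7](C)C`

The bond to be made is N6-Si7 and the bond to be broken is O8-Si7, in the reaction `C/[N:6]=[CH:1]/[CH:4]=[C:9](/c1ccoc1)[O:8][SiH:7](C)C>>C[N:6](/[CH:1]=[CH:4]\[C:9](c1ccoc1)=[O:8])[SiH:7](C)C`.

As drawn, from left to right, this step is a 1,5-shift of a silyl group from oxygen to nitrogen.

What is the molecule on the left? It is `C/[N:6]=[CH:1]/[CH:4]=[C:9](\[O:8][SiH:7](C)C)c1ccoc1`, an imine conjugated with a silyl enol ether. N6 is doubly bonded to C1, C4 is doubly bonded to C9, and O8 on C9 carries the silyl group. O8 and N6 stand at the two ends of one open chain that runs through C9, C4 and C1.

What is the molecule on the right? It is `C[N:6](/[CH:1]=[CH:4]\[C:9](=[O:8])c1ccoc1)[SiH:7](C)C`, an enaminone in which the silyl group stands on N6. C9 is now the carbon of a ketone, with O8 as its carbonyl oxygen. Neither side carries a formal charge.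

Which bonds of the chain differ between the two sides? N6-C1 drops to a single bond. C4-C9 drops to a single bond as well. C9-O8 rises to a double bond. The link between the two methine carbons, single on the left, is double on the right.

What sits at the reacting atoms? Si7, bonded to O8 on the left and to N6 on the right, bears one hydrogen and two methyl groups. N6 bears a methyl group, and C9 bears a furan ring.

The class is one in which one molecule becomes another; for both reaction energies the reactant side's energy is taken off the product side's: a difference between the reactant and the product, each at its lowest located minimum; everything here is at B3LYP-D3(BJ)/def2-SVP in the gas phase, the geometries and harmonic frequencies too; each species counts as an ideal gas at 1 atm, 298.15 K.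

In electronic energy the reaction energy is -1.3 kcal/mol, in free energy -1.1 kcal/mol: this step's correction comes to +0.2 kcal/mol.

This correction is made of +0.8 kcal/mol in zero-point energy and thermal enthalpy and -0.6 kcal/mol in the entropy term.

Leaving the class aside and counting all 14,077 computed steps in which one molecule becomes another, none larger than 26 non-hydrogen atoms, the middle one of the corrections is 0.0 kcal/mol; four in five stay between -1.7 kcal/mol and +2.8 kcal/mol; so a step of no known class is estimated by its electronic reaction energy unchanged, with 2.8 kcal/mol as the margin.

In this class by itself 66 steps are counted: a median correction of +1.4 kcal/mol, with four in five from +0.3 kcal/mol to +2.5 kcal/mol; this step lies under that range.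

The reaction energy in free energy of a further step of this class is estimated by its electronic reaction energy plus 1.4 kcal/mol, the margin being 1.1 kcal/mol, as far as that range reaches from the median; the margins told here describe the correction's spread, not the reaction energy's accuracy.

Here the rule by the count of molecules leaves -1.3 kcal/mol as it stands, and the calculation gives -1.1 kcal/mol: a gap of 0.2 kcal/mol, inside that rule's margin of 2.8 kcal/mol.

By the class's median, -1.3 kcal/mol plus 1.4 kcal/mol, the estimate for this step is 0.1 kcal/mol: a gap of 1.2 kcal/mol to the computed -1.1 kcal/mol, outside the class's margin of 1.1 kcal/mol; here the coarser rule comes nearer.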